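`C[CH2:7][OH:9].CC(=O)OC[C:6](C(F)F)=[O:5]`

We have two bonds to make and two to break on this board: H7-C6 and H9-O5 form, H7-C7 and O9-H9 break, in the reaction drawn as `C[CH2:7][OH:9].CC(=O)OC[C:6](C(F)F)=[O:5]>>C[CH:7]=[O:9].CC(=O)OC[C@@H:6](C(F)F)[OH:5]`. The step drawn here, read from left to right, is an uncatalysed transfer of two hydrogens from an alcohol to a carbonyl group. Let us read the left side slowly. In `C[CH2:7][OH:9]`, C7 carries a methyl group, O9 and H7, and O9 carries H9. In `CC(=O)OC[C:6](=[O:5])C(F)F`, C6 is the carbon of the carbonyl group, double-bonded to O5. It also carries a difluoromethyl group and a methylene end, and that methylene end bears the ester group, which has no label. On the right side stand `C[CH:7]=[O:9]` and `CC(=O)OC[C@H:6]([OH:5])C(F)F`. Two hydrogens change partners: H7 goes from C7 to C6, and H9 goes from O9 to O5. As drawn, C7-O9 rises to a double bond and C6-O5 drops to a single bond. The drawing gives us the atoms; the path has to come from the calculation.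

We fix our terms now, ahead of any height. Unless something else is named, an energy here is an electronic energy at B3LYP-D3(BJ)/def2-SVP in the gas phase and a barrier is counted from the complex of the two partners. The bond orders are of Wiberg's kind, in the IAO basis.

We walk the path from the reactant end. Our eyes go to H7, between C7 and C6, and to H9, between O9 and O5. In the calculation, the point at 5% of the stretch of the path in which the bonds change has an electronic energy at B3LYP-D3(BJ)/def2-SVP in the gas phase of 11.1 kcal/mol above the complex of the two partners, with 1.89 Å for H7-C6 (bond order 0.06), 1.69 Å for H9-O5 (0.09), 1.12 Å for H7-C7 (0.86), 0.97 Å for O9-H9 (0.78).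

Where does the transition state lie? The transition state lies at 51% of the stretch of the path in which the bonds change. How high does it stand? The climb to it comes out as a barrier of 26.0 kcal/mol above the complex of the two partners, in electronic energy at B3LYP-D3(BJ)/def2-SVP in the gas phase. Beside that stands a barrier of 31.0 kcal/mol above the complex of the two partners, in electronic energy at ωB97M-V/def2-TZVP//B3LYP-D3(BJ)/def2-SVP in the gas phase.

How far have the four bonds gone, by bond order, at that saddle point? The four forming and breaking bonds have made 47% of their change in bond order at the transition state, on average: by that measure (under 40% early, over 60% late) it is central; where it lies on the way, in per cent of the stretch, is another measure. And how do the two hydrogens stand there, H7 between C7 and C6, H9 between O9 and O5? At the transition state, H7-C7 and H7-C6 are about equally far along, and H9-O5 and O9-H9 are about equally far along at the transition state.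

Do the two breaking bonds, H7-C7 and O9-H9, change together or one after the other? Along the path H7-C7 and O9-H9 change together. The path has a single stage.

Our eyes go back to H7 and H9, and to C6 and O5, the atoms that receive them. On this side of the saddle point, the point at 77% of the stretch of the path in which the bonds change has an electronic energy at B3LYP-D3(BJ)/def2-SVP in the gas phase of 11.0 kcal/mol above the complex of the two partners, with 1.11 Å for H7-C6 (bond order 0.81), 0.99 Å for H9-O5 (0.71), 1.69 Å for H7-C7 (0.10), 1.49 Å for O9-H9 (0.16). At 77% of that stretch the path is not yet at its end: the energy there lies 18.7 kcal/mol above the minimum at the product end of the path. The step carries a reaction energy of -7.7 kcal/mol between the minima at the two ends of the path, in electronic energy at B3LYP-D3(BJ)/def2-SVP in the gas phase.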